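`C[C:6](=[O:9])[CH:4]=[C:8]=[O:3].FC(F)(F)[C:7]#[CH:5]>>C[c:6]1[o:9][c:7](C(F)(F)F)[cH:5][c:8](=[O:3])[cH:4]1`
`C[C:6](=[O:9])[CH:4]=[C:8]=[O:3].CC(C)[C:7]#[CH:5]>>CC(C)[c:7]1[o:9][c:6](C)[cH:4][c:8](=[O:3])[cH:5]1`
The two reactions drawn here belong to one class: read from left to right, each is a [4+2] cycloaddition of an alpha-oxoketene with an alkyne to a 4H-pyran-4-one.

Same in both, the trifluoromethyl member and the isopropyl member alike: the alpha-oxoketene. C8 is the ketene carbon, double-bonded to O3 and to C4. C4 carries one hydrogen and a single bond to C6, and C6 is a ketone carbon bearing O9 and a methyl group. The partner is a terminal alkyne: C5 carries the hydrogen, C7 the substituent. The four-atom chain O9, C6, C4, C8 offers its two ends to the alkyne. O9-C7 forms and C8-C5 forms; no bond is drawn as breaking. Inside the chain, C6-C4 rises to a double bond, while C4-C8 and O9-C6 each drop to a single bond. The C7-C5 triple bond becomes a double bond.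

One thing differs: the group on C7. The trifluoromethyl member has a trifluoromethyl group there, the isopropyl member an isopropyl group. In each, the group sits directly on a reacting atom, the alkyne carbon that takes the new bond to O9. Each product holds a six-membered ring. Going round it: O9, C7, C5, C8, C4, C6. O3 stays outside the ring as a carbonyl oxygen on C8, C6 bears the methyl group, and C7 bears the varied group.

One set of geometries, from B3LYP-D3(BJ)/def2-SVP, serves both levels; the barriers are told in electronic energy, in the gas phase; no lower barrier is named where the two lie within 1.0 kcal/mol; the zero of both barriers is the separated molecules.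

At B3LYP/def2-SVP, the trifluoromethyl member has a barrier of 20.3 kcal/mol and the isopropyl member one of 17.3 kcal/mol, a gap of 3.0 kcal/mol with the isopropyl member as the lower.

At B3LYP-D3(BJ)/def2-SVP the barrier is 14.7 kcal/mol for the trifluoromethyl member and 11.2 kcal/mol for the isopropyl member; the isopropyl member's is the lower by 3.5 kcal/mol.

The barriers move by -5.6 kcal/mol for the trifluoromethyl member and by -6.1 kcal/mol for the isopropyl member between B3LYP/def2-SVP and B3LYP-D3(BJ)/def2-SVP; the gap, the isopropyl member's barrier less the trifluoromethyl member's, goes from -3.0 kcal/mol to -3.5 kcal/mol: a move of 0.5 kcal/mol.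

With 299 pairs of 216 reactions of this class counted, by size, the median move is 5.7 kcal/mol for a barrier and 0.3 kcal/mol for a gap, and eight gaps of ten move by 0.6 kcal/mol or less; where the gap is called at B3LYP/def2-SVP, in 177 pairs, the order holds at B3LYP-D3(BJ)/def2-SVP in 172, turns in none and is too close to call in 5; this pair is among those counted.

As for a further pair of this class, the gap at B3LYP/def2-SVP stands for the gap at B3LYP-D3(BJ)/def2-SVP, give or take 0.6 kcal/mol in eight cases of ten; the barriers themselves move at least twice as far: 5.7 kcal/mol in the median against 0.3 kcal/mol; these numbers are on the change of level alone, not on how true either level is.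

For this pair the gap's move is 0.5 kcal/mol: within the 0.6 kcal/mol of eight in ten; the isopropyl member has the lower barrier at B3LYP/def2-SVP and at B3LYP-D3(BJ)/def2-SVP alike: the order holds.

How often such an estimate holds was counted on some computed cases of the class; for further cases it may hold less often.

The barriers are better taken from ωB97M-V/def2-TZVP, which on the same geometries gives 22.7 kcal/mol for the trifluoromethyl member and 19.2 kcal/mol for the isopropyl member.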